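`C[C:1](=O)[NH:7][CH2:4]O`

A methyl group and a carbonyl oxygen sit on C1, N7 next to it carries one hydrogen, and C4 carries a hydroxyl group, the hydrogen H4 and another hydrogen, in the step `C[C:1](=O)[NH:7][CH2:4]O>>[H]/[N:7]=[CH:4]\O.C[CH:1]=O`. By its class are meant the steps of two public data sets, computed anew, that share its pattern of bonds formed, broken and changed in order between the same elements. The reactant is one molecule, an acetamide whose nitrogen carries a hydroxymethyl group. Its heavy atoms form an open chain: the methyl carbon, C1, N7, C4 and the hydroxyl oxygen, with the carbonyl oxygen as a branch on C1. As drawn, C1 and C4 have no bond to each other, and N7 stands between them. H4 sits on C4. No atom bears a formal charge on either side of the arrow. Two bonds break in this step: C4-H4 and N7-C1. One bond forms: C1-H4. C4-N7 rises to a double bond. At the saddle point the reacting atoms form a ring of four atoms: C1, N7, C4 and H4. The carbonyl oxygen stays on C1 with its double bond, the hydroxyl group stays on C4 with its single bond, and the methyl group stays on C1. The one molecule comes apart into two. One is acetaldehyde `C[CH:1]=O`, where C1 now bears the former H4 in place of N7. The other is formimidic acid `[H]/[N:7]=[CH:4]\O`, where N7 now bears one hydrogen and a double bond to C4, and C4 bears that double bond, the hydroxyl group and one hydrogen. Counted from the minimum at the reactant end of the path: electronic energies, gas phase, geometries from B3LYP-D3(BJ)/def2-SVP throughout. Between B3LYP/def2-SVP and B3LYP-D3(BJ)/def2-SVP this step's barrier moves by -0.3 kcal/mol: from 83.6 kcal/mol to 83.3 kcal/mol. Of its class 86 steps are computed alike: for them that move has a median of -0.3 kcal/mol, and eight of ten lie between -0.7 kcal/mol and +0.2 kcal/mol: this step lies inside that span. Between B3LYP/def2-SVP and B3LYP-D3(BJ)/def2-SVP the class's median move is small, -0.3 kcal/mol: on a next step of this class computed alike it is the allowance that counts: 0.5 kcal/mol around the barrier at B3LYP/def2-SVP with the median added, as in eight of ten or more of these steps. On this step itself 83.6 kcal/mol with the median added gives 83.3 kcal/mol, 0.0 kcal/mol from the 83.3 kcal/mol at B3LYP-D3(BJ)/def2-SVP: within that allowance; taken as it is, the barrier at B3LYP/def2-SVP misses that at B3LYP-D3(BJ)/def2-SVP by 0.3 kcal/mol; this step is one of the 86 steps counted.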